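Start with the azide and the alkene as drawn: `Clc1ccccc1[N:7]=[N+:3]=[N-:9].N#CC[CH:5]=[CH2:1]>>N#CC[C@@H:5]1[N:9]=[N:3][N:7](c2ccccc2Cl)[CH2:1]1`. In the azide, three nitrogens stand in a chain, N7, N3, N9. N7 is bonded to a benzene ring that carries a chlorine atom on the carbon next to the point of attachment. N3 is the middle atom, with a formal positive charge. N9 is the terminal atom, with a formal negative charge and no other neighbour. In the alkene, C1 is a bare methylene end with two hydrogens, and C5 carries one hydrogen and a cyanomethyl group, a methylene carbon joined to the cyano group.

The drawing fixes which atoms pair up: the substituted nitrogen N7 goes to the methylene end C1, and the terminal nitrogen N9 goes to C5, the carbon with the cyanomethyl group. N7-C1 forms and N9-C5 forms. C1-C5 drops to a single bond. N7-N3 drops to a single bond. The product as drawn holds a five-membered ring of three nitrogens in a row and two carbons, and its formal charges are gone. The benzene ring stays on N7, and the cyanomethyl group stays on C5. As drawn, from left to right, this step is a 1,3-dipolar cycloaddition of an azide to an alkene.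

The path runs in one stage. From here on, unless something else is named, an energy here is an electronic energy at B3LYP-D3(BJ)/def2-SVP in the gas phase and a barrier is counted from the complex of the two partners. The bond orders are of Wiberg's kind, in the IAO basis and the charges are IAO charges. The reacting atoms N7, N3, N9, C5 and C1 form a ring of five atoms at the transition state. Where does the transition state lie? The transition state lies at 47% of the stretch of the path in which the bonds change.

How far have the two forming bonds come at that transition state? The two forming bonds have made 38% of their change in bond order at the transition state, on average: by that measure (under 40% early, over 60% late) it is early; where it lies on the way, in per cent of the stretch, is another measure. The atoms to look at there are N7 and C1 on one side of the ring, and N9 and C5 on the other. In the calculation, the point at 47% of the stretch of the path in which the bonds change has an electronic energy at B3LYP-D3(BJ)/def2-SVP in the gas phase of 20.2 kcal/mol above the complex of the two partners, with 2.11 Å for N7-C1 (bond order 0.35), 2.11 Å for N9-C5 (0.38).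

How high is the barrier? The calculation gives a 20.2 kcal/mol barrier in electronic energy above the complex of the two partners at B3LYP-D3(BJ)/def2-SVP in the gas phase. Beside it stands a 24.1 kcal/mol barrier in electronic energy above the complex of the two partners at ωB97M-V/def2-TZVP//B3LYP-D3(BJ)/def2-SVP in the gas phase.

What have N7-C1 and N9-C5 become towards the close of the stretch? The point at 99% of the stretch of the path in which the bonds change has an electronic energy at B3LYP-D3(BJ)/def2-SVP in the gas phase of 9.6 kcal/mol below the complex of the two partners, with 1.58 Å for N7-C1 (bond order 0.90), 1.56 Å for N9-C5 (0.93). The path goes on beyond the point at 99% of that stretch: the energy there is still 6.9 kcal/mol above the minimum at the product end of the path. The calculation finds a -16.5 kcal/mol reaction energy in electronic energy between the minima at the two ends of the path at B3LYP-D3(BJ)/def2-SVP in the gas phase.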